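In `CCC(=O)c1cc[c:5]([O:3][C:2](C)=[S:8])cc1`, ring carbon C5 carries O3, and O3 links C5 to C2, which bears a methyl group and a double bond to S8. The two ring carbons next to C5 each bear only hydrogen, and the ring position para to C5 carries a propanoyl group, whose ketone carbonyl is joined directly to the ring. The step as drawn is `CCC(=O)c1cc[c:5]([O:3][C:2](C)=[S:8])cc1>>CCC(=O)c1cc[c:5]([S:8][C:2](C)=[O:3])cc1`. The step drawn here, read from left to right, is a 1,3 shift of an aryl group from oxygen to sulfur in O-aryl thiono compounds. The reacting atoms are C5, O3, C2 and S8, which are joined in the chain C5, O3, C2, S8 in the reactant. One bond forms, C5-S8, and one breaks, C5-O3. In the same step, O3-C2 rises to a double bond and C2-S8 drops to a single bond. New in the product `CCC(=O)c1cc[c:5]([S:8][C:2](C)=[O:3])cc1` is the link from the ring to sulfur: C5 now bears S8, S8 joins C5 to C2, and C2 bears a double bond to O3. Both barriers are electronic energies in the gas phase, counted from the reactant at its lowest located minimum, on geometries from B3LYP-D3(BJ)/def2-SVP. This step's barrier reads 40.0 kcal/mol at B3LYP-D3(BJ)/def2-SVP and 41.9 kcal/mol at ωB97M-V/def2-TZVP, a move by +1.9 kcal/mol. The moves of 253 steps computed alike in its class have the median +1.6 kcal/mol; eight of ten moves range from +1.0 kcal/mol to +2.2 kcal/mol: this step lies inside that span. For a next step of this class computed alike, add the class's median to its barrier at B3LYP-D3(BJ)/def2-SVP and allow 0.6 kcal/mol either way for the barrier at ωB97M-V/def2-TZVP: eight of ten or more of the steps counted came within the allowance. Taken as it is, this step's barrier at B3LYP-D3(BJ)/def2-SVP misses the one at ωB97M-V/def2-TZVP by 1.9 kcal/mol; with the median added it reads 41.6 kcal/mol and misses by 0.3 kcal/mol: within the allowance. The 253 steps counted include this step.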